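`[cH:3]1[cH:6][cH:1][n:9][n:5][cH:7]1.CN(C)C(=O)[CH:8]=[CH2:10]>>CN(C)C(=O)[C@@H:8]1[C@@H:7]2[CH:3]=[CH:6][C@@H:1]([N:9]=[N:5]2)[CH2:10]1`

`[cH:3]1[cH:6][cH:1][n:9][n:5][cH:7]1.CC(=O)N(C)[CH:8]=[CH2:10]>>CC(=O)N(C)[C@H:8]1[C@H:7]2[CH:3]=[CH:6][C@H:1]([N:9]=[N:5]2)[CH2:10]1`

One class holds both reactions shown: taken from left to right as drawn, either one is a Diels-Alder reaction of an azine with an alkene or allene.

The two reactions differ in one group, the substituent on C8: the dimethylcarbamoyl member has a dimethylcarbamoyl group there, attached through its carbonyl carbon, and the acetyl(methyl)amino member has an acetyl(methyl)amino group, attached through its nitrogen. On the left-hand side of each reaction stand two separate molecules. One is a six-membered ring of four carbons and two adjacent nitrogens, with the ring sequence C3, C6, C1, N9, N5, C7. The other is an alkene whose double bond C10-C8 joins a methylene end, C10, to the substituted carbon C8. On the right-hand side stands one bicyclic molecule, in which C1 and C7 are linked by three two-atom bridges: C6 and C3, N9 and N5, and C10 and C8. For both members the new bonds are C1-C10 and C7-C8. No pair of atoms bonded on the left-hand side is left unbonded on the right-hand side. C10-C8 drops to a single bond, as do C1-N9, N5-C7, C6-C1 and C3-C7, while N9-N5 and C3-C6 each rise to a double bond. The changed group sits on C8 on both sides, directly on an atom whose bonds change; on the right-hand side, C8 is bonded to C7 and C10.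

The same structures, those optimised at B3LYP-D3(BJ)/def2-SVP, are used at both levels; reaction energies are ranked with their signs, the more negative being the lower, and not ranked at 1.0 kcal/mol or less apart; only the level changes; the reaction energies stay electronic and in the gas phase; for both members the reaction energy is taken between the separate, relaxed molecules of the two sides, right-hand side less left-hand side.

The dimethylcarbamoyl member's reaction energy at B3LYP-D3(BJ)/def2-SVP amounts to -9.7 kcal/mol, the acetyl(methyl)amino member's to -2.1 kcal/mol; the dimethylcarbamoyl member's reaction energy is the lower of the two, by 7.6 kcal/mol.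

At ωB97M-V/def2-TZVP the dimethylcarbamoyl member shows a reaction energy of -13.8 kcal/mol, the acetyl(methyl)amino member one of -6.3 kcal/mol, so that the dimethylcarbamoyl member lies 7.5 kcal/mol lower.

On paper, the acetyl(methyl)amino member's reaction forwards and the dimethylcarbamoyl member's backwards add up to an exchange, whose energy is the acetyl(methyl)amino member's reaction energy less the dimethylcarbamoyl member's.

As the level changes, the dimethylcarbamoyl member's reaction energy shifts by -4.1 kcal/mol, the acetyl(methyl)amino member's by -4.2 kcal/mol: the difference goes from +7.6 kcal/mol to +7.5 kcal/mol, a change of 0.1 kcal/mol.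

From 277 reactions of this class 319 pairs were formed and counted: signs aside, the median is 3.7 kcal/mol for a reaction energy's shift and 0.6 kcal/mol for a difference's change, and 1.2 kcal/mol bounds the change in eight pairs out of ten; for the 233 pairs that can be ranked at B3LYP-D3(BJ)/def2-SVP, the ranking at ωB97M-V/def2-TZVP is the same in 198, reversed in 1 and too close to call in 34; this pair was itself counted for the class.

Looking ahead to the next pair of this class, the difference at B3LYP-D3(BJ)/def2-SVP serves as the estimate at ωB97M-V/def2-TZVP, to within 1.2 kcal/mol eight times out of ten; of the 233 ranked pairs the ranking survives in 198; single reaction energies are shifted at least twice as much, 3.7 kcal/mol against 0.6 kcal/mol in the median; the counts compare one setting with the other and give no verdict on either level.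

This pair's own difference changes by 0.1 kcal/mol between the two settings, within the rule's 1.2 kcal/mol; at B3LYP-D3(BJ)/def2-SVP as at ωB97M-V/def2-TZVP, the lower reaction energy belongs to the dimethylcarbamoyl member.

How often such an estimate holds was counted on some computed cases of the class; for further cases it may hold less often.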